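`N[c:9]1[nH][cH:1][cH:7][cH:4]1`

Student: Which of the bonds C9-C1, C9-C4, C4-C7 and C1-C7 have to be made, which have to be broken in `N[c:9]1[nH][cH:1][cH:7][cH:4]1>>N[C:9]12N[CH:1]1[CH:7]=[CH:4]2`, and how high is the barrier?

Tutor: The class of this step gathers steps that start from one molecule, drawn from two public data sets and recomputed at one level, in each of which, as here, a carbon-carbon bond forms, an aromatic carbon-carbon bond becomes a double bond, two aromatic carbon-carbon bonds become single bonds and two aromatic carbon-nitrogen bonds become single bonds. The sorting looks at the changing bonds and at which of them share an atom, at nothing beyond in the molecule; the members hold up to 9 non-hydrogen atoms. Look at the reactant: it is a pyrrole with an amino group, a five-membered aromatic ring in which a nitrogen bearing one hydrogen is joined to C9 and to C1. The carbons of the ring run C9, C4, C7, C1. C9 carries the amino group, and C1, C4 and C7 each carry one hydrogen. C9 and C1 both stand next to the ring nitrogen and share no bond in the reactant. The one bond to be made is C9-C1, straight across the ring. The drawing marks none of your four bonds as broken: the other three change order. C9-C4 drops to a single bond, C1-C7 drops to a single bond, and C4-C7 rises to a double bond. The product is bicyclic. The new C9-C1 bond is shared by a three-membered ring closed through the nitrogen and a four-membered ring closed through C4 and C7, and that four-membered ring holds the double bond. C9 now bears the amino group, the ring nitrogen, C1 and C4; C1 bears its hydrogen, the ring nitrogen, C9 and C7. The two barriers told here count from the minimum at the reactant end of the path; in this class one molecule passes through the saddle point; all at B3LYP-D3(BJ)/def2-SVP, geometries and harmonic frequencies too, as an ideal gas at 298.15 K and 1 atm. From electronic to Gibbs free energy a barrier adds three changes: zero-point energy, thermal enthalpy, and entropy times minus the temperature. This step's barrier goes from 98.7 kcal/mol in electronic energy to 95.8 kcal/mol in free energy: by -2.9 kcal/mol. In the 58 steps counted for this class the median correction is -1.8 kcal/mol, four in five from -2.8 kcal/mol to -0.9 kcal/mol; this step's correction lies under that range. With only the electronic barrier of a further step in hand: take off 1.8 kcal/mol, keep 1.0 kcal/mol as margin; at least four of five counted steps lay inside. Here: 98.7 kcal/mol less 1.8 kcal/mol leaves 96.9 kcal/mol, against 95.8 kcal/mol computed: 1.1 kcal/mol apart, outside the margin.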